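`C[C:5]1=[C:7](N)[C:6](=O)[CH:2]=N1`

C5-C2 forms and C6-C2 breaks in the step `C[C:5]1=[C:7](N)[C:6](=O)[CH:2]=N1>>C[C:5]1([C:7](N)=[C:6]=O)N=[CH:2]1`. Its class: steps of two public data sets, computed anew, in which bonds between the same elements form, break and change their order in the same pattern. The reactant is a neutral five-membered ring of four carbons and one nitrogen; going round it, the atoms are C5, C7, C6, C2 and the nitrogen, which is joined back to C5. C5 carries a methyl group and is doubly bonded to C7, and C7 carries an amino group. C6 is a ring carbonyl carbon, with its oxygen outside the ring and its two single bonds running to C7 and C2. C2 carries one hydrogen and is doubly bonded to the ring nitrogen, which has a single bond to C5. C5 and C2 are therefore the two ring carbons attached to the nitrogen, and the reactant has no bond between them. The new bond C5-C2 links these two carbons across the ring, and C6-C2 is lost, which opens the bond path between C2 and the carbonyl carbon. Meanwhile C7-C5 drops to a single bond and C6-C7 rises to a double bond. No hydrogen shifts between atoms, and neither the amino group nor the methyl group changes its carbon. At the saddle point, the reacting atoms C5, C7, C6 and C2 form a ring of four atoms. The product contains a new three-membered azirine ring made up of C5, C2 and the nitrogen, and C5 now bears an open ketene chain, in which C7 keeps the amino group and C6 is doubly bonded to both C7 and the oxygen. Both barriers are electronic energies in the gas phase, counted from the minimum at the reactant end of the path, on geometries from B3LYP-D3(BJ)/def2-SVP. From B3LYP/def2-SVP to B3LYP-D3(BJ)/def2-SVP this step's barrier goes from 73.3 kcal/mol to 73.6 kcal/mol: by +0.3 kcal/mol. Among the 808 steps of its class computed alike the median move is -0.4 kcal/mol; between -1.4 kcal/mol and +0.4 kcal/mol lie eight of ten: this step lies inside that span. The class's median move, -0.4 kcal/mol, is small: what counts on a next step of this class computed alike is the allowance: the barrier at B3LYP/def2-SVP with the median added came within 1.0 kcal/mol of the barrier at B3LYP-D3(BJ)/def2-SVP in eight of ten or more of these steps. This step's own sum, 72.9 kcal/mol, misses its barrier at B3LYP-D3(BJ)/def2-SVP by 0.7 kcal/mol: within the allowance; with nothing added the two barriers lie 0.3 kcal/mol apart; this step is one of the 808 steps counted.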